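`C[S@@+]([O-])c1sc(Cl)c2c1[C:2](=[O:1])CCC2.[FeH2:3]<-1<-2(<-[C-]#[O+])<-[P:8](CC[NH:5]2CC[P:4]1(c1ccccc1)c1ccccc1)(c1ccccc1)c1ccccc1`

A: Start at the metal, with Fe3 in this step: `C[S@@+]([O-])c1sc(Cl)c2c1[C:2](=[O:1])CCC2.[FeH2:3]<-1<-2(<-[C-]#[O+])<-[P:8](CC[NH:5]2CC[P:4]1(c1ccccc1)c1ccccc1)(c1ccccc1)c1ccccc1>>C[S@@+]([O-])c1sc(Cl)c2c1[C@H:2]([O-:1])CCC2.[FeH+:3]<-1<-2(<-[C-]#[O+])<-[NH:5](CC[P:4]1(c1ccccc1)c1ccccc1)CC[P:8]2(c1ccccc1)c1ccccc1`. What sits on it?

B: The ligands of Fe3 at the start include carbon monoxide and an amine pincer with two diphenylphosphino arms, and the hydrides H3a and H3b join them. N5 carries H5.

A: And the other molecule?

B: It is a ketone, with C2 bonded to O1, in a carbon ring fused to a thiophene that bears chlorine and a methylsulfinyl group. The two molecules lie together as one complex at the start.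

A: What happens between them?

B: As drawn, C2-H3a forms while Fe3-H3a breaks. The step is the shift of a hydride from a pincer complex of iron to a carbonyl group, as far as the ion pair.

A: H5 stays on N5, and at the end it holds O1 in an ion pair, and its own move was not followed. Which method supplied the structures?

B: Behind energies and geometries stands OrbMol v2 (a neural network potential). All three points were computed with paired spins, as a singlet.

A: The forecaster saw the structures, the type of step, the method and a remark on the start, but no number. The forecaster took H3a as quite hydridic, its bond to Fe3 weakened by the hydride H3b or another strong donor, and thought the neutral, electron-rich iron centre would release it readily. Carbon monoxide, it reasoned, withdrew some density but helped the metal tolerate the positive charge and the empty site left behind. It judged the amine N5-H5 the key neighbour, already holding O1 by a hydrogen bond in the starting minimum and tightening that hold as O1 gained charge, which allowed a roughly concerted approach of H3a to C2 without a large penalty. It saw the ketone activated by the electron-poor thiophene ring, which pulled density from C2 and stabilised the developing alkoxide, with lost conjugation and crowding adding only a modest cost. The sulfinyl oxygen, it supposed, might offer a weak contact to the complex. Separating charge looked costly to it, yet the ion pair seemed to stay tightly bound, and it settled on a mildly uphill step with a low barrier. As the step ran uphill, it placed the saddle somewhat late, with H3a about midway in character.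

B: OrbMol v2 imitates ωB97M-V/def2-TZVPD, and a small network taught at this level on similar steps corrected its electronic energies.

A: What came out?

B: Gas-phase electronic energy is meant, measured from the first minimum. The complex faces a climb of 11.2 kcal/mol to the saddle point. Just one starting conformer and arrangement of the partners was followed.

A: The guess for the barrier, 11.0 kcal/mol, proved 0.2 kcal/mol too low.

B: Counted from the start, the final form is 10.1 kcal/mol higher.

A: For the end minus the start the guess was 5.0 kcal/mol, 5.1 kcal/mol too low. Where did H3a stand on the way over?

B: C2-H3a reads 1.54 Å in the transition state, and at the saddle point Fe3-H3a stands at 1.65 Å.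

A: Set the forecast beside those.

B: On C2-H3a at the saddle point the forecaster named 1.50 Å, which is 0.04 Å too short, and the guess of 1.69 Å for Fe3-H3a at the saddle turned out 0.04 Å too long.

A: And H5, on its own side?

B: N5-H5 is 1.02 Å at the transition state, and at the saddle point O1···H5 measures 2.07 Å.

A: What of the carbonyl and the other contacts of the metal?

B: O1-C2 is 1.26 Å in the transition state. Fe3-H3b is 1.53 Å at the saddle point. Fe3-N5 measures 2.06 Å at the saddle point, and Fe3-P8 stands at 2.18 Å at the transition state. Fe3-P4 is 2.19 Å at the saddle point.

A: What about the two end points?

B: Bond lengths at the start and the end are left out, as too few were checked. At the end H3a still bridges to Fe3, though the drawing shows no bond.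

A: How firm are the energies?

B: Zero-point energy is left out of the electronic energies, while a hydrogen moves in this step. One barrier of the step, forward or back, lies near the error of the method.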